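The forecaster saw the drawn structures, the list of bonds that change, the level and the medium, and no number from the calculation. The reactant is `FC(F)(F)O[CH2:5]/[CH:6]=[CH:3]\[CH:8]=[CH2:9]` and the product is `FC(F)(F)O/[CH:5]=[CH:6]/[CH:3]=[CH:8]\[CH3:9]`. In the reactant, C5 is a saturated carbon that carries the trifluoromethoxy oxygen and the hydrogen H5. C5 is joined to C6, C6 to C3, C3 to C8, and C8 to the terminal methylene carbon C9. Over the step H5-C5 breaks and H5-C9 forms. C5-C6 rises to a double bond and C3-C8 rises to a double bond. C6-C3 drops to a single bond and C8-C9 drops to a single bond.

The forecaster reasoned that the hydrogen passes from one chain end to the other while the double bonds shift by one position. It reasoned that an oxygen lone pair next to the breaking bond should help the hydrogen leave. The forecaster thought that the trifluoromethyl group would pull that lone pair back, so the help should stay limited. A barrier somewhat under that of an unsubstituted pentadiene was therefore expected. The forecaster argued that such a transfer should share the hydrogen between the two carbons near the midpoint of the path. It reasoned that oxygen assistance and an energy release should shift the saddle point slightly toward the reactant side. The breaking bond was thus expected to be the shorter of the two, and both were expected to be stretched beyond a normal bond from carbon to hydrogen. The look of the transition state was guessed to be central.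

The geometry comes next. The bond that must go starts with H5-C5 at 1.10 Å at the reactant end of the path, and the optimised saddle point has H5-C5 at 1.44 Å at the transition state. The forecast of 1.38 Å for H5-C5 came out 0.06 Å too short, which counts as a hit. For the other bond to the migrating hydrogen, the same structure shows H5-C9 at 1.42 Å. On that distance, the forecast of 1.48 Å for H5-C9 came out 0.06 Å too long, which counts as a hit. The hydrogen finally settles with H5-C9 at 1.10 Å at the product end of the path.

How far has each bond come at that point? For what follows, the bond orders are of Wiberg's kind, in the IAO basis and the charges are IAO charges, at B3LYP-D3(BJ)/def2-SVP. The migrating hydrogen keeps an H5-C5 bond order of 0.45 at the transition state and already has an H5-C9 bond order of 0.46. Along the carbon chain the calculation finds a C5-C6 bond order of 1.34, a C6-C3 bond order of 1.47 and a C3-C8 bond order of 1.45. The chain ends with a C8-C9 bond order of 1.39. In terms of progress, the two forming and breaking bonds have made 50% of their change in bond order on average. As to where the saddle point lies, the blind forecast that the transition state would be central holds: the transition state is central.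

The height of the climb remains. By way of convention, what follows is electronic energy at ωB97X-D/def2-TZVP on geometries from B3LYP-D3(BJ)/def2-SVP in the gas phase wherever nothing else is named, with each barrier counted from the minimum at the reactant end of the path. The two ends of the path are separated by a -3.1 kcal/mol reaction energy in electronic energy between the minima at the two ends of the path at ωB97X-D/def2-TZVP//B3LYP-D3(BJ)/def2-SVP in the gas phase. Reaching the saddle point costs a barrier of 34.0 kcal/mol in electronic energy above the minimum at the reactant end of the path at ωB97X-D/def2-TZVP//B3LYP-D3(BJ)/def2-SVP in the gas phase. The blind forecast of 32.0 kcal/mol for the barrier in electronic energy above the minimum at the reactant end of the path at ωB97X-D/def2-TZVP//B3LYP-D3(BJ)/def2-SVP in the gas phase came out 2.0 kcal/mol too low, which counts as a hit.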